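`CC(C)Oc1cccc(-[c:2]2[n:8][s:3][c:7](=O)[o:5]2)c1`

Start with the bonds that have to be made and broken, C2-O5 and S3-C7 among them, and find each label in the reaction as drawn: `CC(C)Oc1cccc(-[c:2]2[n:8][s:3][c:7](=O)[o:5]2)c1>>CC(C)Oc1cccc([C:2]#[N+:8][S-:3])c1.O=[C:7]=[O:5]`. As drawn, from left to right, this step is a loss of carbon dioxide from a 1,3,4-oxathiazol-2-one to a nitrile sulfide.

What is the reactant, atom by atom? You have a five-membered ring of C2, N8, S3, C7 and O5. C2 is bonded to N8 and O5 in the ring, and outside the ring it carries a benzene ring. That benzene ring bears an isopropoxy group, meta to the position that holds C2. N8 is bonded to C2 and S3 and carries no substituent. S3 is bonded to N8 and C7 and carries none either. C7 is bonded to S3 and O5, and it bears a carbonyl oxygen outside the ring.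

Which bonds go? Two of them: C2-O5 breaks and S3-C7 breaks. The ring is cut at two places, and one molecule becomes two. Does a bond form between atoms that were apart? Check the connectivity and you find none: each bond in the products links atoms already bonded in the reactant. What else changes, then? The bond order. One fragment holds C7, O5 and the carbonyl oxygen; C7-O5 rises to a double bond, and that fragment is carbon dioxide. The other fragment keeps the benzene ring on C2. There, C2-N8 is drawn as a triple bond, N8 has a formal positive charge, and S3, now bonded to N8 alone, has a formal negative charge.

Gas phase, electronic energies, barriers from the reactant at its lowest located minimum; the geometries come from B3LYP-D3(BJ)/def2-SVP. Between M06-2X/def2-TZVP and ωB97M-V/def2-TZVP this step's barrier moves by +0.9 kcal/mol: from 39.4 kcal/mol to 40.3 kcal/mol. That move has a median of +1.1 kcal/mol in its class (170 steps computed alike) and runs from +0.7 kcal/mol to +1.2 kcal/mol in eight of ten: this step lies inside that span. For a next step of this class computed alike: add the class's median to the barrier at M06-2X/def2-TZVP and allow for 0.4 kcal/mol: in eight of ten or more of these steps the sum lay that near the barrier at ωB97M-V/def2-TZVP. This step's own sum, 40.5 kcal/mol, misses its barrier at ωB97M-V/def2-TZVP by 0.2 kcal/mol: within the allowance; with nothing added the two barriers lie 0.9 kcal/mol apart; this step is one of the 170 steps counted.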